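`CC[C:1]1=[C:9](OC)[C@H:7]2CC[C@@H:5]1[C:6]2=[O:8]>>CC[C:1]1=[CH:5]CC[CH:7]=[C:9]1OC.[C-:6]#[O+:8]`

`COC(=O)O[C:1]1=[C:9](OC)[C@@H:7]2CC[C@H:5]1[C:6]2=[O:8]>>COC(=O)O[C:1]1=[CH:5]CC[CH:7]=[C:9]1OC.[C-:6]#[O+:8]`

Taken from left to right as drawn, each of the two reactions is a cheletropic loss of carbon monoxide from a cyclic ketone to a diene.

The ethyl member and the methoxycarbonyloxy member share one frame. The left-hand side of each is a single bicyclic ketone built on a six-membered carbon ring. In that ring, C1 and C9 are joined by a double bond, C9 bears a methoxy group and is bonded to C7, C1 is bonded to C5, and two methylene groups link C5 to C7. The carbonyl carbon C6, with its oxygen O8, spans the ring as a one-atom bridge between C5 and C7. The right-hand side of each consists of two molecules: a cyclohexadiene and carbon monoxide.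

Two bonds break, C7-C6 and C5-C6, and the bridge is gone. Within the ring, C1-C5 rises to a double bond, as does C7-C9, and C9-C1 drops to a single bond. C6-O8, double in the ketone, is the triple bond of carbon monoxide on the right-hand side.

The one group changed is the group on C1: an ethyl group in the ethyl member, and a methoxycarbonyloxy group, bound through oxygen, in the methoxycarbonyloxy member. On the left-hand side, C1 carrying this group belongs to the C9-C1 double bond and is bonded to C5, the bridgehead bonded to C6. On the right-hand side, the group stands on the same atom, which now belongs to the C1-C5 double bond and is singly bonded to C9.

The level B3LYP-D3(BJ)/def2-SVP and electronic energy are common to the four reaction energies; a difference of 1.0 kcal/mol or less is too close to call; above that, the lower reaction energy is the more negative or less positive one; the structures of reactants and products were optimised once, in the gas phase, and both media use them; for both members the reaction energy is taken between the separate, relaxed molecules of the two sides, right-hand side less left-hand side. The reaction energies in the gas phase are 7.8 kcal/mol (the ethyl member) and 8.6 kcal/mol (the methoxycarbonyloxy member); neither is named as the lower, since 0.8 kcal/mol is too close to call. Taken in a conductor-like polarizable continuum model of acetonitrile, the reaction energy is 10.4 kcal/mol in the ethyl member's case and 9.1 kcal/mol in the methoxycarbonyloxy member's: the methoxycarbonyloxy member is lower in reaction energy by 1.3 kcal/mol. On paper, the methoxycarbonyloxy member's reaction forwards and the ethyl member's backwards add up to an exchange, whose energy is the methoxycarbonyloxy member's reaction energy less the ethyl member's. The ethyl member's reaction energy shifts by +2.6 kcal/mol between the gas phase and the conductor-like model of acetonitrile; the methoxycarbonyloxy member's shifts by +0.5 kcal/mol; the difference between the two changes by 2.1 kcal/mol, from +0.8 kcal/mol to -1.3 kcal/mol. From 264 reactions of this class 320 pairs were formed and counted: the median shift of a reaction energy is 2.3 kcal/mol in size, the median change of a difference 0.4 kcal/mol; eight in ten differences change by 0.9 kcal/mol or less; for the 192 pairs that can be ranked in the gas phase, the ranking in the conductor-like model of acetonitrile is the same in 175, reversed in none and too close to call in 17; the pairs counted for the class include this pair. Given a further pair from this class, estimate the difference in the conductor-like model of acetonitrile by the one in the gas phase; eight times out of ten the two lie within 0.9 kcal/mol; the ranking is kept in 175 of 192 ranked pairs; for a single reaction energy the median shift is 2.3 kcal/mol: at least twice a difference's 0.4 kcal/mol; what is measured is the change of medium, not the error of the continuum model. Carried over unchanged, this pair's difference would be off by 2.1 kcal/mol, outside the 0.9 kcal/mol allowed; no ranking can be given in the gas phase; in the conductor-like model of acetonitrile the methoxycarbonyloxy member is the lower.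

How often such an estimate holds was counted on some computed cases of the class; for further cases it may hold less often.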